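Let us start with what stands on the board. The reactant is `O/[CH:4]=[CH:9]\[C:8](=[O:5])[NH2:6]`. C4 carries a hydroxyl group and one hydrogen, and it is joined by a double bond to C9. C9 is joined to the carbonyl carbon C8, which bears O5 and the amino nitrogen N6. In the product, `O[CH:4]([CH:9]=[C:8]=[O:5])[NH2:6]`, the amino group stands on C4, beside the hydroxyl group that was there from the start.

We read the bond changes off the two drawings. N6-C4 forms. C8-N6 breaks. C4-C9 drops to a single bond, and C8-C9 rises to a double bond. The amino group therefore travels from one end of the three-carbon chain to the other, and what remains at C8 is a carbon with two double bonds, one to C9 and one to O5. At the saddle point the reacting atoms N6, C8, C9 and C4 form a ring of four atoms.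

What does such a passage cost? And how much does the answer move when we keep the structures and change the level? We need a convention at this point: energies are given in electronic energy at B3LYP-D3(BJ)/def2-SVP in the gas phase, unless something else is named, and a barrier is counted from the minimum at the reactant end of the path.

For the climb out of the reactant minimum the calculation gives a barrier of 59.5 kcal/mol in electronic energy above the minimum at the reactant end of the path at B3LYP-D3(BJ)/def2-SVP in the gas phase. For the other end of the path it gives a reaction energy in electronic energy between the minima at the two ends of the path at B3LYP-D3(BJ)/def2-SVP in the gas phase that comes to 24.8 kcal/mol.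

We take the dispersion term away next and find a barrier of 59.8 kcal/mol in electronic energy above the minimum at the reactant end of the path at B3LYP/def2-SVP//B3LYP-D3(BJ)/def2-SVP in the gas phase. As for that term, at B3LYP-D3(BJ)/def2-SVP, in electronic energy, the D3(BJ) dispersion term moves the barrier, counted from the minimum at the reactant end of the path, by 0.3 kcal/mol, which counts as about the same. Between the two minima we then have a reaction energy in electronic energy between the minima at the two ends of the path at B3LYP/def2-SVP//B3LYP-D3(BJ)/def2-SVP in the gas phase that comes to 24.7 kcal/mol.

Now we go to the third level on our board, where the calculation gives a barrier of 61.7 kcal/mol in electronic energy above the minimum at the reactant end of the path at M06-2X/def2-TZVP//B3LYP-D3(BJ)/def2-SVP in the gas phase. The two minima there show a reaction energy in electronic energy between the minima at the two ends of the path at M06-2X/def2-TZVP//B3LYP-D3(BJ)/def2-SVP in the gas phase that comes to 21.2 kcal/mol. For the barrier, set against B3LYP-D3(BJ)/def2-SVP, M06-2X/def2-TZVP//B3LYP-D3(BJ)/def2-SVP raises the barrier, counted from the minimum at the reactant end of the path, by 2.2 kcal/mol, both in electronic energy in the gas phase.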